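What did the forecaster have to go on? It could see the structures and the bonds that change, and it could see no number from the calculation. You can read the same structures: `c1(-c2cc3c(O[C@:6]([O:7][C:2](C)=[O:5])(c4ccc(-c5ccccc5)cc4)[CH2:1]N3C)cc2)ccccc1>>C[C:2]([OH:5])=[O:7].[CH:1]1N(C)c2c(O[C:6]=1c1ccc(-c3ccccc3)cc1)ccc(c2)-c1ccccc1`

Read left to right, the step is a loss of acetic acid from an acetate.

Read the drawing with me. C6 carries O7 of the acetate, the ring oxygen and a biphenyl group, and C1 next to it bears H1 and the ring nitrogen. Which bonds must change? O5-H1 forms; O7-C6 and C1-H1 break. C6-C1 becomes double. In the acetic acid, C2-O7 turns into a double bond and C2-O5 turns into a single bond.

So how hard should this be? The forecaster reasoned that C6 would decide the step. It thought the ring oxygen and the biaryl group could stabilise positive charge at this tertiary carbon. It argued that O7-C6 should then be strongly ionisable. The forecaster expected this bond to stretch well ahead of the proton transfer, giving a tight ion pair of a benzylic cation and acetate. The charge on O5 should then make that oxygen basic enough to take H1, with the proton in flight between C1 and O5.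

And the barrier? The forecaster reasoned from a plain tertiary acetate, and it expected benzylic and oxygen stabilisation to take off a further amount. It judged that charge separation would remain costly in the gas phase, and that the ring would constrain the geometry somewhat. It also expected a small entropic benefit from a loose transition state.

Now leave the forecast and turn to the calculation.

Both geometries and energies were produced by a neural network potential, OrbMol v2. The potential imitates ωB97M-V/def2-TZVPD. A small network taught on similar steps at the potential's target DFT level corrected each electronic energy.

Gas-phase free energy (Grimme's treatment of low modes, 298 K, 1 atm) is meant, measured from the starting minimum.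

How high is the climb? The step has a barrier that comes to 34.8 kcal/mol. The blind guess of 28.0 kcal/mol for the barrier lay 6.8 kcal/mol too low. For the step as a whole you get an energy change of 4.2 kcal/mol between the two end minima, the products lying together as one complex. A single initial conformer underlies the barrier.

What about the geometry? Begin with the proton: you have C1-H1 at 1.08 Å at the path's start and C1-H1 measuring 1.24 Å at the saddle. On the receiving oxygen you have an O5-H1 distance of 0.97 Å at the path's product end and O5-H1 measuring 1.42 Å at the saddle. The guess of 1.35 Å for O5-H1 proved 0.07 Å too short.

The bond orders are of Wiberg's kind, computed with GFN2-xTB. How far have the bonds changed? Around the proton you find C1-H1 with a bond order of 0.58 at the transition state and O5-H1 with a bond order of 0.27. In the ring you find C6-C1 with a bond order of 1.23. The acetate carbon carries C2-O5 with a bond order of 1.37 and C2-O7 with a bond order of 1.57.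

And the carbon-oxygen bond that breaks at C6? You have an O7-C6 distance of 1.45 Å at the reactant end. Beside it come O7-C6 with a bond order of 0.07 at the saddle point and O7-C6 measuring 2.41 Å in the transition structure. The guess of 2.40 Å for O7-C6 proved 0.01 Å too short. Thermal terms stem from the uncorrected potential.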